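Start with what hangs on the reacting atoms in `C1CC([C:2]2([N+:1](=[O:4])[O-:3])CC[CH2:8]2)C1>>[O:4]=[N:1][OH:3].C1CC([C:2]2=[CH:8]CC2)C1`. C2 is a quaternary ring carbon: it carries the nitro group through C2-N1, a cyclobutyl substituent and two ring carbons, one of them C8. C8 is the neighbouring ring methylene, and H8 is one of its two hydrogens. The step drawn here, read from left to right, is a five-centre loss of nitrous acid from a nitroalkane.

The reactant `[O:4]=[N+:1]([O-:3])[C:2]1(C2CCC2)CC[CH2:8]1` is two cyclobutane rings joined by a single carbon-carbon bond, with the nitro group on one of them. In the nitro group, N1 bears the formal plus charge, O3 the formal minus charge, and O4 is drawn double to N1. H8-O3 forms, H8-C8 breaks and C2-N1 breaks, all in the same step. C8-C2 rises to a double bond, which makes the ring of `[CH:8]1=[C:2](C2CCC2)CC1` a cyclobutene: C2 now bears the cyclobutyl substituent and the double bond, and C8 has one hydrogen. The other product is `[O:4]=[N:1][OH:3]`, with the former H8 on O3 and no formal charge on N1.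

Barriers from the reactant at its lowest located minimum, in electronic energy, in the gas phase, on geometries optimised at B3LYP-D3(BJ)/def2-SVP. This step's barrier is 46.9 kcal/mol at B3LYP-D3(BJ)/def2-SVP and 44.7 kcal/mol at B3LYP-D3(BJ)/def2-TZVP: it moves by -2.2 kcal/mol. The moves of 94 steps computed alike in its class have the median -1.6 kcal/mol; eight of ten of those steps lie between -2.5 kcal/mol and -0.7 kcal/mol: this step lies inside that span. For a next step computed alike expect the barrier at B3LYP-D3(BJ)/def2-TZVP within 0.9 kcal/mol of its barrier at B3LYP-D3(BJ)/def2-SVP plus the class's median: in the class itself that held for eight of ten or more of the steps. The bare distance between this step's two barriers is 2.2 kcal/mol; the sum with the median is 45.3 kcal/mol, 0.6 kcal/mol the distance left: within the allowance. The 94 steps counted do not include this step.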